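How high is the barrier for this step? I turn to the drawing and read it slowly. Here it is: `C[C@@H]1O[C@H](c2nc3c([N+](=O)[O-])cccn3n2)[C@@H](O)[C@@H]([OH:4])[C:1]1=[O:6].[RuH:5]<-1<-2<-3<-4<-56(<-[cH]7[cH]1[c]5(C)[cH]4[cH]2[c]37C(C)C)<-[NH2:3]CC[N]6S(=[O:7])(=O)C>>C[C@@H]1O[C@H](c2nc3c([N+](=O)[O-])cccn3n2)[C@@H](O)[C@@H]([OH:4])[C@@H:1]1[OH:6].[Ru:5]<-1<-2<-3<-4<-56(<-[cH]7[c]1([cH]5[cH]2[c]4([cH]37)C(C)C)C)[N](CC[NH:3]6)S(C)(=[O:7])=O`. OrbMol v2 (a neural network potential) yielded the energies and geometries. Arrows in the drawing mark ligand atoms that lend electrons to the metal, and neighbouring carbons with arrows are held side-on as one unit. I begin at the metal. At the start Ru5 holds cymene and a mesylated ethylenediamine. The cymene ring carries a methyl group and an isopropyl group. One nitrogen of the diamine carries the sulfonyl group, and O7 is one of the oxygens on that sulfur. The other nitrogen is N3, and it holds H3. Ru5 also holds H5.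

Now I look at the partner. It is a six-membered ring with one oxygen in it. One ring carbon beside that oxygen carries a methyl group. The other ring carbon beside that oxygen carries a fused heteroaryl group with a nitro group on it. C1 is a ring carbon, and C1-O6 is the ketone. The ring carbon next to C1 carries a hydroxyl group, and H4 sits on its oxygen. The ring carbon after that carries a second hydroxyl group.

What happens here is the reduction of a carbonyl group by a ruthenium hydride and the amine bound beside it. As the drawing has it, C1-H5 and O6-H3 form while Ru5-H5 and N3-H3 break. The two molecules form a single complex at the start and at the end.

The drawing leaves some things open, and I write them down. Where is H5 at the top of the climb? Where is H3 at that moment? Is there one saddle point on the way, or two? How far is H4 from O7 along the way? Where does the end lie against the start?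

I take the shape next. No bond lengths are given for the start and the end, as too few were checked. I go to the top of the climb. The hydride still bridges metal and carbon at the saddle point, nearer to carbon, while the proton is on the move. I note the new bonds first. C1-H5 is 1.21 Å at the saddle point, and O6-H3 is 1.29 Å in the transition state. Then I note the old bonds. Ru5-H5 reads 1.86 Å at the saddle, and at the transition state N3-H3 measures 1.20 Å. I add the remaining lengths. Ru5-N3 measures 2.08 Å in the transition structure, and O6-C1 is 1.33 Å in the transition state. I add the angles at both moving hydrogens. The angle Ru5-H5-C1 measures 152° at the saddle point, and at the saddle point the angle N3-H3-O6 comes to 166°. I follow the hydroxyl group beside C1 through all three points. H4···O7 is 1.8 Å in the reactant form, 1.9 Å at the saddle and 1.9 Å in the product form. I also keep the second question in view. A stop on the way, at an ion pair in which only the hydride has moved, is not ruled out by this method, and it would mean a second saddle point.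

I come back to my opening question. OrbMol v2 imitates ωB97M-V/def2-TZVPD, and a small network trained at this level on like steps corrected its electronic energies. Zero-point energy is not part of the electronic energies, while a hydrogen moves in this step. Energies are gas-phase electronic energy, measured from the starting form. The step costs a 12.5 kcal/mol barrier. The start is one located arrangement of the partners, in one conformer, which need not be the lowest. The second minimum sits 1.0 kcal/mol above the first.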